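The question is how high the barrier of the step `CC(C)(c1ccc(C#N)cc1)[CH:4]=[O+:8][BH3-:3]>>CC(C)(c1ccc(C#N)cc1)[CH2:4][O:8][BH2:3]` stands and what its transition state looks like. The forecaster saw the structures on both sides, the bonds that change and the question; it saw no number of the calculation.

In the reactant B3 carries three hydrogens, H3 among them, and is bonded to O8. O8 is double-bonded to C4, with a formal positive charge on O8 and a formal negative charge on B3. C4 carries one hydrogen of its own and is joined to a carbon that bears two methyl groups and an aryl ring, and the ring has a cyano group para to that carbon. Going to the product, H3-C4 forms, B3-H3 breaks and C4-O8 drops to a single bond. The formal charges disappear and B3 stays bonded to O8. The step drawn here, read from left to right, is a hydride shift from boron to carbon in the Lewis adduct of a borane and a carbonyl compound.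

The forecaster reasoned that the formal charges should make C4 strongly electrophilic. It expected H3 to swing across from B3 to C4. It reasoned that the shift would be fast once the complex had formed because the charge separation would be relieved. The forecaster thought that the quaternary carbon next to C4 would hinder approach only slightly. It reasoned that the cyano group would act on C4 through a weak inductive pull. The forecaster concluded that the substituents would have a small net effect on the barrier.

The forecaster pictured H3 roughly midway between B3 and C4 at the transition state. It expected B3-H3 to be stretched there beyond its normal length, and it expected H3-C4 to be still beyond its final length. The forecaster assumed that bond making and bond breaking would be roughly synchronous in an exothermic step. It concluded that the transition state would be central.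

The answer now comes from the calculation. For the energies, what follows is electronic energy at ωB97M-V/def2-TZVP on geometries from B3LYP-D3(BJ)/def2-SVP in the gas phase wherever nothing else is named, with each barrier counted from the reactant at its lowest located minimum. The path runs in one stage. The calculation gives a 13.2 kcal/mol barrier in electronic energy above the reactant at its lowest located minimum at ωB97M-V/def2-TZVP//B3LYP-D3(BJ)/def2-SVP in the gas phase. The blind forecast of 10.0 kcal/mol for the barrier in electronic energy above the reactant at its lowest located minimum at ωB97M-V/def2-TZVP//B3LYP-D3(BJ)/def2-SVP in the gas phase lies 3.2 kcal/mol under the calculated value. The step as a whole carries a reaction energy in electronic energy between the separate, relaxed molecules of the two sides at ωB97M-V/def2-TZVP//B3LYP-D3(BJ)/def2-SVP in the gas phase that comes to -39.4 kcal/mol.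

Next comes the geometry of the saddle point. On the carbon side the optimised structure has H3-C4 at 2.10 Å at the transition state, against H3-C4 at 1.10 Å at the product end of the path. The blind forecast of 1.40 Å for H3-C4 at the transition state is 0.70 Å shorter than the calculated value. On the boron side the path opens with B3-H3 at 1.22 Å at the reactant end of the path, and the saddle point shows B3-H3 at 1.24 Å at the transition state. The forecast of 1.38 Å for B3-H3 is 0.14 Å longer than the calculated value.

The remaining question is how far the bonds have come at the saddle point. As the measure for this, the bond orders are of Wiberg's kind, in the IAO basis and the charges are IAO charges, at B3LYP-D3(BJ)/def2-SVP. For the two bonds to the migrating hydrogen the computed structure has a bond order of 0.06 for H3-C4 at the transition state and a bond order of 0.88 for B3-H3. The ring of heavy atoms around it shows a bond order of 1.53 for C4-O8 and a bond order of 0.53 for B3-O8. H3-C4 has made 4% of its change in bond order, and B3-H3 has made 9% of its change in bond order. On average the two forming and breaking bonds stand at 6% of their change in bond order. The blind forecast that the transition state would be central does not hold: the transition state is early.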